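Take this reaction, class: `C[C:11]1=[CH:9][CH2:4][C:6](Cc2ccccc2)=[CH:2][CH2:5]1>>C[c:11]1[cH:9][cH:4][c:6](Cc2ccccc2)[cH:2][cH:5]1.[H][H]`. H4-H5 has to form, and H4-C4 and C5-H5 have to break. That makes one bond made and two broken, all three of them bonds to hydrogen.

Where do the two hydrogens come from? Read the reactant, `C[C:11]1=[CH:9][CH2:4][C:6](Cc2ccccc2)=[CH:2][CH2:5]1`. Its six-membered ring has two double bonds, C9-C11 and C2-C6, and two saturated carbons, C4 and C5. Each of those two carbons carries a pair of hydrogens, and one of each pair leaves: H4 from C4 and H5 from C5.

How far apart are those two carbons? Walk round the ring. The path C4, C9, C11, C5 takes three bonds, and the path C4, C6, C2, C5 also takes three bonds, so C4 and C5 stand opposite each other as drawn. You can see, then, that the new H4-H5 bond joins two atoms that have no carbon in common.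

What becomes of the ring itself? No ring bond opens. C4-C9, C4-C6, C11-C5 and C5-C2 begin as single bonds and gain double-bond character, and C9-C11 and C2-C6 begin as double bonds and give up double-bond character. The products are `Cc1ccc(Cc2ccccc2)cc1`, which has a benzene ring in that place, and `[H][H]`, the hydrogen molecule.

And the substituents? The methyl group on C11 and the benzyl group on C6 keep their bonds to the ring, C9 and C2 keep their hydrogens, and the phenyl ring of the benzyl group has no bond on our list of changes.

So how high is the pass for this step?

Energies are electronic, at B3LYP-D3(BJ)/def2-SVP; the barrier is counted from the minimum at the reactant end of the path; each number in a solvent rests on single points at the gas-phase geometries and is set against the gas phase; 0.5 kcal/mol or less counts as about the same. For this step the calculation finds a barrier of 47.2 kcal/mol in the gas phase. In acetonitrile the conductor-like model lowers the barrier by 0.5 kcal/mol and SMD lowers it by 0.3 kcal/mol: both count as about the same as in the gas phase. In toluene the conductor-like model lowers the barrier by 0.3 kcal/mol and SMD raises it by 0.1 kcal/mol: both count as about the same as in the gas phase. Acetonitrile and toluene leave the barrier about where the other does, 0.2 kcal/mol apart, both in the conductor-like model. Charges are IAO charges. As drawn, the named atoms are the ring carbons C2, C4, C5, C6, C9 and C11 and the hydrogens H5 and H4: at them H4-H5 forms, H4-C4 and C5-H5 break, and the six ring bonds C4-C9, C4-C6, C11-C5, C5-C2, C9-C11 and C2-C6 change their bond order. At the transition state the named atoms bear 0.38 e less charge, signs aside, than at the reactant end of the path. In every 100 steps computed alike whose named atoms bear over 0.10 e less charge, signs aside, at the transition state, acetonitrile in the conductor-like model lowers the barrier in 31, raises it in 34 and leaves it about the same in 35: this step belongs to the 35 with about the same barrier; in SMD acetonitrile leaves this step's barrier about the same.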